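At the reactant end of the path stands `CCC(=O)/[CH:2]=[CH:5]\[O:4][CH2:6][CH:8]=[CH2:1]`, with every bond still as drawn. An allyl group, C6 to C8 to C1, hangs on the ether oxygen O4. O4 in turn sits on C5, and C5 is doubly bonded to C2, the carbon next to the ketone that carries the ethyl group. The product is `CCC(=O)[C@@H:2]([CH2:1][CH:8]=[CH2:6])[CH:5]=[O:4]`. Reading one structure against the other gives the bookkeeping. C2-C1 forms. O4-C6 breaks. C5-O4 rises to a double bond, and this turns C5 into the carbon of an aldehyde. C6-C8 rises to a double bond, while C2-C5 drops to a single bond and C8-C1 drops to a single bond. The allyl group thus ends up attached through its other terminus, and C2 becomes a stereocentre bearing the aldehyde, the ketone and the allyl chain. The six reacting atoms C2, C5, O4, C6, C8 and C1 form a ring of six atoms at the transition state, and the calculation finds this ring as a chair.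

The drawn structures leave three things open. How high is the barrier? Where on the path does the transition state lie? Is the carbon-oxygen bond given up while the carbon-carbon bond closes, or does one of the two changes run ahead of the other?

Two conventions are needed for what comes next. For the energies, the level is B3LYP-D3(BJ)/def2-SVP in the gas phase and the energies are given in electronic energy, unless something else is named; a barrier is counted from the minimum at the reactant end of the path. For the bonds, charges are IAO charges and bond orders are Wiberg bond orders in the IAO basis.

The place to begin is the start of the stretch, where the distance between the two carbon termini and the state of the ether bond are the things to look at: at 2% of the stretch of the path in which the bonds change the electronic energy at B3LYP-D3(BJ)/def2-SVP in the gas phase is 14.4 kcal/mol above the minimum at the reactant end of the path, with C2-C1 at 2.72 Å (bond order 0.04), O4-C6 at 1.51 Å (0.85).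

The next thing to look for is the top of the profile. In the calculation the transition state comes at 38% of the stretch of the path in which the bonds change. The height found there is a 26.8 kcal/mol barrier in electronic energy above the minimum at the reactant end of the path at B3LYP-D3(BJ)/def2-SVP in the gas phase. A single-point energy on the same geometries gives a 31.7 kcal/mol barrier in electronic energy above the minimum at the reactant end of the path at ωB97M-V/def2-TZVP//B3LYP-D3(BJ)/def2-SVP in the gas phase.

The question of sequence is settled by following both bond orders through the whole stretch: along the path O4-C6 changes before C2-C1.

What remains is the product end, where the points of interest are the length of the new carbon-carbon bond, what is left between O4 and C6, and the energy relative to the starting minimum: at 96% of the stretch of the path in which the bonds change the electronic energy at B3LYP-D3(BJ)/def2-SVP in the gas phase is 0.6 kcal/mol below the minimum at the reactant end of the path, with C2-C1 at 1.66 Å (bond order 0.88), O4-C6 at 2.49 Å (0.03).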